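`CCc1ccc([C:5]2=[CH:6][C:7](=[O:2])[C:1](=[O:8])[O:9]2)cc1`

Two bonds have to break, O9-C1 and C1-C7, and none has to form, in the step drawn as `CCc1ccc([C:5]2=[CH:6][C:7](=[O:2])[C:1](=[O:8])[O:9]2)cc1>>CCc1ccc([C:5]([CH:6]=[C:7]=[O:2])=[O:9])cc1.[C-:1]#[O+:8]`.

As drawn, from left to right, this step is a loss of carbon monoxide from a furan-2,3-dione to an alpha-oxoketene.

What is the reactant? It holds a five-membered ring of C5, C6, C7, C1 and O9. O9 is the ring oxygen, bonded to both C1 and C5. C5 and C6 share the carbon-carbon double bond of the ring. C7 carries the ketone oxygen O2, and C1 carries the carbonyl oxygen O8, with O9 completing a cyclic ester at C1.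

What sits at the reacting atoms? C5 bears a para-ethylphenyl group and C6 bears one hydrogen. C7 and C1 bear no hydrogen, and each is bonded to the other.

What leaves? C1 and O8 depart as one unit, carbon monoxide, once C1 has lost its bonds to O9 and C7. C1-O8, a double bond in the reactant, is drawn as a triple bond in this product, with a formal negative charge on C1 and a formal positive charge on O8.

What becomes of the remaining atoms? They form an open chain running from O9 through C5 and C6 to C7 and O2. O9-C5 rises to a double bond, giving an aryl ketone at C5. C6-C5 drops to a single bond. C7-C6 rises to a double bond, and C7, double-bonded to both C6 and O2, is the ketene carbon.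

Nothing was optimised in a solvent model: the gas-phase geometries are kept, and the energy in such a model is computed on them as they are; as its zero a barrier has the reactant at its lowest located minimum; all barriers rest on electronic energies from B3LYP-D3(BJ)/def2-SVP. This step has a barrier of 28.8 kcal/mol in the gas phase and one of 32.3 kcal/mol in a conductor-like polarizable continuum model of acetonitrile: the change of medium shifts the barrier by +3.5 kcal/mol. Across the 368 steps counted in this class, the same change of medium shifts the barrier by +3.1 kcal/mol in the median, and by +1.8 kcal/mol to +3.7 kcal/mol in eight of ten; this step belongs to those counted and lies within that span. If a further step of this class is in question, to get the barrier in the conductor-like model of acetonitrile, add 3.1 kcal/mol to the one in the gas phase, the margin being 1.3 kcal/mol, the farthest that the span runs from its median; that margin is on the change of medium alone. With this step's own numbers the rule reads 28.8 kcal/mol plus 3.1 kcal/mol, or 31.9 kcal/mol; the calculation in the conductor-like model of acetonitrile gives 32.3 kcal/mol, and that leaves 0.4 kcal/mol, inside the margin; with nothing added the gap would be 3.5 kcal/mol.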